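Note to self, for later. Start with the groups on the reacting atoms, straight from the drawing: `Fc1cccc([C:6]2=[CH:2][C:1](=[O:9])[C:4](=[O:10])[O:5]2)c1>>Fc1cccc([C:6]([CH:2]=[C:1]=[O:9])=[O:5])c1.[C-:4]#[O+:10]`. The step drawn here, read from left to right, is a loss of carbon monoxide from a furan-2,3-dione to an alpha-oxoketene.

The reactant is one five-membered ring with a single oxygen in it and a fluorophenyl group attached, the fluorine meta to the attachment point. On the ring, C6 carries that aryl group and C2 carries the one ring hydrogen. C1 and C4 are neighbouring carbonyl carbons: O9 is the carbonyl oxygen on C1, and O10 the one on C4. The ring oxygen O5 links C4 to C6.

The product side has two molecules. One is the open-chain alpha-oxoketene: O5 is now the ketone oxygen on C6, and C1 is the central carbon of the ketene unit, between C2 and O9. The other is carbon monoxide, made of C4 and O10 alone, drawn with a formal negative charge on C4 and a formal positive charge on O10.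

Two bonds break, O5-C4 and C4-C1, and both are ring bonds. No new pair of atoms gets joined. Between atoms that were already bonded, O5-C6 rises to a double bond, C1-C2 rises to a double bond, C2-C6 drops to a single bond and C4-O10 rises to a triple bond.

Both reaction energies are differences between the separate, relaxed molecules of the two sides, product side less reactant side; geometries, harmonic frequencies and energies are all computed at B3LYP-D3(BJ)/def2-SVP in the gas phase; in this class one molecule becomes two; 298.15 K, every species an ideal gas at 1 atm. This step has an electronic reaction energy of 21.9 kcal/mol; in free energy it stands at 5.9 kcal/mol: a correction of -16.0 kcal/mol. By itself the entropy term is -13.3 kcal/mol: each of the two products has translation and rotation of its own, where the one reactant had a single share; the rest of the correction, -2.7 kcal/mol, is zero-point energy and thermal enthalpy. Taking every class together, over 8,144 computed steps in which one molecule becomes two, none larger than 24 non-hydrogen atoms, the corrections have their median at -15.1 kcal/mol; -17.1 kcal/mol to -13.3 kcal/mol holds four in five; where no class is known, take 15.1 kcal/mol off the electronic reaction energy and keep a margin of 2.0 kcal/mol. The margin is too narrow for some kinds of splitting, though, which take off about 18 kcal/mol. -15.7 kcal/mol is the median correction of 350 counted steps of this one class; four in five of them lie from -16.2 kcal/mol to -14.9 kcal/mol; the step told here stands inside that range. Knowing the class sharpens the estimate: take 15.7 kcal/mol off the electronic reaction energy of a further step to reach the one in free energy, margin 0.8 kcal/mol, that range's farthest reach from its median; it is the correction's spread that the margin measures: how accurate the reaction energy is at this level is another matter. Here the rule by the count of molecules yields 6.8 kcal/mol and the calculation 5.9 kcal/mol: a gap of 0.9 kcal/mol, inside that rule's margin of 2.0 kcal/mol. By the class's rule the estimate is 21.9 kcal/mol less 15.7 kcal/mol, or 6.2 kcal/mol: a gap of 0.3 kcal/mol to the computed 5.9 kcal/mol, inside that rule's margin of 0.8 kcal/mol; the nearer estimate is the class's. This step's electronic reaction energy is better taken from ωB97M-V/def2-TZVP, which on the same geometries gives +13.9 kcal/mol. In free energy that makes -2.1 kcal/mol, which is downhill, not uphill.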